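Start with what sits on the reacting atoms in `[CH2:4]=[C:2](C)[CH2:3][S@:8](C)=[N:7]S(=O)(=O)c1ccoc1`. Sulfur S8 carries a methyl group, a double bond to N7 and the methylene carbon C3. N7 carries a sulfonyl group, and that group ends in a furan ring. C3 is joined to C2, and C2 bears a methyl group and a double bond to the methylene end C4.

The change as drawn is `C[C:2](=[CH2:4])[CH2:3][S@:8](C)=[N:7]S(=O)(=O)c1ccoc1>>C[C:2]([CH2:4][N:7](S(=O)(=O)c1ccoc1)[S:8]C)=[CH2:3]`. The step drawn here, read from left to right, is a [2,3] rearrangement of an allyl sulfilimine to an N-allyl sulfenamide. C4-N7 forms and C3-S8 breaks. C2-C3 rises to a double bond, and C4-C2 and N7-S8 each drop to a single bond. S8 keeps its methyl group and N7 keeps its sulfonyl group.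

For the barrier the forecaster reasoned that the step should run under mild conditions. It reasoned that the sulfonyl group should temper N7 only moderately, and that the methyl group on C2 should ease the loosening stage. The forecaster pictured a loose cyclic transition state. The C3-S8 bond was thought to be long and weak to begin with, so its stretching should lead and C4-N7 should still be long at the transition state. The forecaster expected a strongly energy-releasing step with a reactant-like transition state, so that point should come early on the path. The forecaster expected one concerted passage with no intermediate, which would make a path of a single stage.

Now the calculation. Energies are given in electronic energy at B3LYP-D3(BJ)/def2-SVP in the gas phase and a barrier is counted from the minimum at the reactant end of the path, unless something else is named. The bond orders are of Wiberg's kind, in the IAO basis.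

The atoms to watch are C4, N7, C3 and S8. 3% of the way along the stretch of the path in which the bonds change, the electronic energy at B3LYP-D3(BJ)/def2-SVP in the gas phase lies 3.4 kcal/mol above the minimum at the reactant end of the path; C4-N7 measures 2.76 Å (bond order 0.06), C3-S8 measures 1.99 Å (0.73).

Where does the transition state lie? The transition state comes at 37% of the stretch of the path in which the bonds change. The blind forecast that the transition state would be early holds: early or late is judged here by the bond orders: on average the two forming and breaking bonds have come 35% of their way at the transition state (early under 40%, late over 60%), which makes it early; the place on the way, in per cent of the stretch, is a second measure.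

How high is the climb? The calculation gives a barrier that comes to 18.2 kcal/mol in electronic energy above the minimum at the reactant end of the path at ωB97M-V/def2-TZVP//B3LYP-D3(BJ)/def2-SVP in the gas phase. Beside it stands a barrier that comes to 8.0 kcal/mol in electronic energy above the minimum at the reactant end of the path at B3LYP-D3(BJ)/def2-SVP in the gas phase. The blind forecast of 19.0 kcal/mol for the barrier in electronic energy above the minimum at the reactant end of the path at B3LYP-D3(BJ)/def2-SVP in the gas phase was 11.0 kcal/mol too high.

Do the two bonds change together, or one after the other? The blind forecast that C3-S8 would change before C4-N7 along the path holds: along the path C4-N7 lags behind C3-S8. C3-S8 is half changed at 40% of the stretch of the path in which the bonds change; C4-N7 is half changed at 63% of that stretch.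

On the shape of the path, the blind forecast that the path would run in one stage holds: the path has a single stage.

Beyond the transition state, C4-N7 and C3-S8 are again the bonds to read. 75% of the way along the stretch of the path in which the bonds change, the electronic energy at B3LYP-D3(BJ)/def2-SVP in the gas phase lies 0.7 kcal/mol below the minimum at the reactant end of the path; C4-N7 measures 1.90 Å (bond order 0.64), C3-S8 measures 2.72 Å (0.12).

At 75% of that stretch the path is not yet at its end: the energy there lies 32.0 kcal/mol above the minimum at the product end of the path. The step as a whole carries a -32.7 kcal/mol reaction energy in electronic energy between the minima at the two ends of the path at B3LYP-D3(BJ)/def2-SVP in the gas phase. The def2-SVP basis is too small for the bonds of oxidised sulfur. B3LYP-D3(BJ)/def2-SVP puts this step's reaction energy too low: on the same geometries ωB97M-V/def2-TZVP gives -23.7 kcal/mol.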